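`CC(C)(C)/[CH:7]=[N+:5](/C)[O-:8].C[C:6]#[CH:1]`

I start with the bonds. C7-C1 forms. O8-C6 forms. That is all that has to be made, and as drawn nothing is cut outright. The partners are `CC(C)(C)/[CH:7]=[N+:5](/C)[O-:8]` and `C[C:6]#[CH:1]`. In the first, C7 is double-bonded to N5, and N5 carries O8 and a methyl group. C7 carries the tert-butyl group. In the second, C1 is the end that carries hydrogen, and C6 carries the methyl group.

Now I follow the orders. C7-N5 drops to a single bond. C1-C6 drops to a double bond. N5 and O8 stay joined. C7 is linked to C1, and O8 to C6, so a ring closes. The product is `CC(C)(C)[C@H:7]1[N:5](C)[O:8][C:6](C)=[CH:1]1`. I walk round its ring: C7, N5, O8, C6, C1, back to C7. Five atoms. The formal charges on N5 and O8 are gone in the product.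

The structures give me the bookkeeping. How high is the saddle point of this step? From which starting point do I count it? What do other levels give on the same geometries? What do the two media do?

I fix a convention before any energy: unless something else is named, an energy here is an electronic energy at M06-2X/def2-TZVP on geometries from B3LYP-D3(BJ)/def2-SVP in the gas phase, and a barrier is counted from the separated molecules. With that convention the calculation gives a 17.6 kcal/mol barrier in electronic energy above the separated molecules at M06-2X/def2-TZVP//B3LYP-D3(BJ)/def2-SVP in the gas phase.

Next, the starting point. I move it and leave the saddle point where it is. The same saddle point then stands as a 22.8 kcal/mol barrier in electronic energy above the complex of the two partners at M06-2X/def2-TZVP//B3LYP-D3(BJ)/def2-SVP in the gas phase.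

Both numbers belong to one saddle point. I keep each tied to its zero.

Next, the level. I leave the geometries alone and change only the energy evaluation. Side by side: with the saddle point and the minima on both sides kept as optimised at B3LYP-D3(BJ)/def2-SVP, the barrier in electronic energy above the separated molecules in the gas phase comes to 11.7 kcal/mol at B3LYP-D3(BJ)/def2-SVP, 16.1 kcal/mol at B3LYP-D3(BJ)/def2-TZVP, 14.4 kcal/mol at ωB97X-D/def2-SVP and 17.6 kcal/mol at M06-2X/def2-TZVP. Against the geometry's own level I note each shift separately. For the basis, going from B3LYP-D3(BJ)/def2-SVP to B3LYP-D3(BJ)/def2-TZVP//B3LYP-D3(BJ)/def2-SVP, in electronic energy in the gas phase, raises the barrier, counted from the separated molecules, by 4.4 kcal/mol. For the functional, going from B3LYP-D3(BJ)/def2-SVP to ωB97X-D/def2-SVP//B3LYP-D3(BJ)/def2-SVP, in electronic energy in the gas phase, raises the barrier, counted from the separated molecules, by 2.7 kcal/mol. I give no verdict between them.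

The media come at the end. For toluene, going from the gas phase to a conductor-like polarizable continuum model of toluene at B3LYP-D3(BJ)/def2-SVP, in electronic energy, raises the barrier, counted from the separated molecules, by 2.2 kcal/mol. For acetonitrile, going from the gas phase to a conductor-like polarizable continuum model of acetonitrile at B3LYP-D3(BJ)/def2-SVP, in electronic energy, raises the barrier, counted from the separated molecules, by 4.0 kcal/mol.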